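What the forecaster could see was the pair of drawn structures, the list of bonds that change, and the level and medium of the calculation. It could see no energy, no distance and no bond order. The reactant is `C[C:1](N)([C:8](N)=[O:6])[C:9](N)=O`, and the product is `C/[C:1](N)=[C:8](/N)[O:6][C:9](N)=O`. In the reactant C1 carries a methyl group, an amino group and two primary amide groups, one built on C8 and one on C9. In the product the C9 amide carbon sits on O6, the oxygen that belonged to the C8 amide. Between the two pictures C1-C9 breaks and C9-O6 forms. C1-C8 rises to a double bond and C8-O6 drops to a single bond. The four reacting atoms C1, C8, O6 and C9 make a four-membered ring at the saddle point.

The forecaster reasoned that O6 attacks the carbonyl carbon C9 while the bond from C9 to C1 gives way. It thought that the amino group on C1 would feed electron density into the new double bond, so that C1 could release the migrating group without carrying a bare charge, but this reasoning is probably mistaken: that charge would be negative, and relieved by the C8 carbonyl rather than by a pi donor. It argued that the amino group on C8 should make O6 a better nucleophile. It held that the amino group on C9 would make that carbon a poorer target for attack, which should add to the barrier. The forecaster judged that a four-membered ring at the saddle point would be costly, and it expected the shift to go through the carbonyl pi system at a price. On the geometry, the forecaster pictured both changing bonds as long and partial, each expected to lie between its bonded and its non-bonded value. The forecaster concluded that the transition state would be central.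

Now the geometry from the calculation. The saddle point has C9-O6 at 1.66 Å and C1-C9 at 2.13 Å at the transition state. For what follows, bond orders are Wiberg bond orders in the IAO basis and charges are IAO charges, at B3LYP-D3(BJ)/def2-SVP on the data set's geometries. The four-membered ring shows a C9-O6 bond order of 0.57 at the transition state and a C1-C9 bond order of 0.32. The other two ring bonds come with a C1-C8 bond order of 1.22 and a C8-O6 bond order of 1.17. On how far each has come: C9-O6 has made 57% of its change in bond order, and C1-C9 has made 66% of its change in bond order. The charges give 0.51 e on C9 and -0.46 e on O6.

The next question is how high the saddle point stands. Here energies are given in electronic energy at B3LYP-D3/TZVP in the gas phase, unless something else is named, and a barrier is counted from the reactant as the data set optimised it on its own. The energies are the RGD1 data set's own, at B3LYP-D3/TZVP; the set assigned the saddle point to this reaction with a trained classifier and reports no path followed from it at a DFT level; bond orders and charges are ours, at B3LYP-D3(BJ)/def2-SVP on the data set's geometries. The calculation gives a 69.7 kcal/mol barrier in electronic energy at B3LYP-D3/TZVP in the gas phase (above the reactant as the data set optimised it on its own). For the two sides it gives a reaction energy of 25.1 kcal/mol in electronic energy at B3LYP-D3/TZVP in the gas phase (between the molecules of the two sides, each as the data set optimised it on its own). The way back has a 44.6 kcal/mol reverse barrier in electronic energy at B3LYP-D3/TZVP in the gas phase (above the product as the data set optimised it on its own).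

That leaves the verdicts, item by item. On the height: the blind forecast of 36.0 kcal/mol for the barrier in electronic energy at B3LYP-D3/TZVP in the gas phase (above the reactant as the data set optimised it on its own) came out 33.7 kcal/mol too low. On the new bond to oxygen: the blind forecast of 1.95 Å for C9-O6 at the transition state came out 0.29 Å too long. On the carbon-carbon bond that is given up: the forecast of 2.05 Å for C1-C9 came out 0.08 Å too short, which counts as a hit. On where the saddle point lies: the blind forecast that the transition state would be central does not hold: this is a late transition state.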